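A: Start with the drawing: `O=[N+]([O-])c1cccc([C:8](=[O:5])[CH2:3][B:4]2OCCCO2)c1>>O=[N+]([O-])c1cccc([C:8]([O:5][B:4]2OCCCO2)=[CH2:3])c1`. On the left, C3 is a methylene carrying B4, and B4 also carries two ring oxygens. C3 is joined to C8, which holds O5 as a carbonyl and also bears the aryl ring with its nitro group.

B: Which bonds change?

A: B4-O5 forms and B4-C3 breaks. C3-C8 rises to a double bond, and C8-O5 drops to a single bond.

B: What is this step, then?

A: The step drawn here, read from left to right, is a 1,3-shift of boron from carbon to oxygen in an alpha-boryl ketone.

B: What would one expect for the barrier from the structures alone?

A: The forecaster reasoned that the two ring oxygens would donate into the empty orbital of boron and blunt its Lewis acidity. The carbonyl oxygen should then be a less eager donor toward boron. The forecaster concluded that this reluctance would give the step a barrier.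

B: And for the energy of the product?

A: The forecaster argued that the new boron-oxygen bond would be considerably stronger than the lost boron-carbon bond. It expected a cost from trading the carbonyl pi bond for a carbon-carbon pi bond. It reasoned that the nitro-substituted ring would help the oxygen-bound product somewhat. On balance the product should lie below the reactant.

B: How high is the climb?

A: For the numbers, what follows is electronic energy at ωB97M-V/def2-TZVP on geometries from B3LYP-D3(BJ)/def2-SVP in the gas phase, with each barrier counted from the reactant at its lowest located minimum, wherever nothing else is named. The calculation finds a barrier that comes to 27.6 kcal/mol above the reactant at its lowest located minimum, in electronic energy at ωB97M-V/def2-TZVP//B3LYP-D3(BJ)/def2-SVP in the gas phase. The blind forecast of 26.0 kcal/mol for the barrier in electronic energy above the reactant at its lowest located minimum at ωB97M-V/def2-TZVP//B3LYP-D3(BJ)/def2-SVP in the gas phase turned out 1.6 kcal/mol too low, which counts as a hit.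

B: And with zero-point energy?

A: The step then shows a barrier that comes to 25.9 kcal/mol above the reactant at its lowest located minimum, in electronic energy with zero-point energy at ωB97M-V/def2-TZVP//B3LYP-D3(BJ)/def2-SVP in the gas phase.

B: Enthalpy?

A: Next comes a barrier that comes to 25.5 kcal/mol above the reactant at its lowest located minimum, in enthalpy at ωB97M-V/def2-TZVP//B3LYP-D3(BJ)/def2-SVP in the gas phase.

B: Free energy?

A: The harmonic treatment brings a barrier that comes to 28.0 kcal/mol above the reactant at its lowest located minimum, in free energy (harmonic, 1 atm) at ωB97M-V/def2-TZVP//B3LYP-D3(BJ)/def2-SVP in the gas phase.

B: What about the low modes?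

A: The treatment after Grimme places the entropy of each vibration between that of a harmonic oscillator and that of a free rotor, the softer the vibration the closer to the rotor, while zero-point energy and enthalpy stay harmonic. On that footing the step has a barrier that comes to 27.0 kcal/mol above the reactant at its lowest located minimum, in free energy (low modes after Grimme, 1 atm) at ωB97M-V/def2-TZVP//B3LYP-D3(BJ)/def2-SVP in the gas phase.

B: And the standard state?

A: The harmonic treatment now yields a barrier that comes to 28.0 kcal/mol above the reactant at its lowest located minimum, in free energy (harmonic, 1 M) at ωB97M-V/def2-TZVP//B3LYP-D3(BJ)/def2-SVP in the gas phase. The treatment after Grimme yields a barrier that comes to 27.0 kcal/mol above the reactant at its lowest located minimum, in free energy (low modes after Grimme, 1 M) at ωB97M-V/def2-TZVP//B3LYP-D3(BJ)/def2-SVP in the gas phase.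

B: All of these count from the reactant at its lowest located minimum. What other starting point is there?

A: The end of the path itself offers a barrier that comes to 26.2 kcal/mol above the minimum at the reactant end of the path, in electronic energy at ωB97M-V/def2-TZVP//B3LYP-D3(BJ)/def2-SVP in the gas phase.

B: Where does the step lead?

A: The path ends with a -9.5 kcal/mol reaction energy between the minima at the two ends of the path, in electronic energy at ωB97M-V/def2-TZVP//B3LYP-D3(BJ)/def2-SVP in the gas phase. The step also shows a -9.2 kcal/mol reaction energy between the reactant and the product, each at its lowest located minimum, in electronic energy at ωB97M-V/def2-TZVP//B3LYP-D3(BJ)/def2-SVP in the gas phase. The calculation also has a -10.8 kcal/mol reaction energy between the minima at the two ends of the path, in electronic energy at B3LYP-D3(BJ)/def2-SVP in the gas phase. The blind forecast of -9.0 kcal/mol for the reaction energy in electronic energy between the reactant and the product, each at its lowest located minimum at ωB97M-V/def2-TZVP//B3LYP-D3(BJ)/def2-SVP in the gas phase turned out 0.2 kcal/mol too high, which counts as a hit.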